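The bonds to watch in `C[N+:8](=[CH2:5])[CH-:9]/[CH:3]=[C:10](/C(=O)C(F)(F)F)[CH3:4]>>C[N:8]([CH3:5])/[CH:9]=[CH:3]\[C:10](C(=O)C(F)(F)F)=[CH2:4]` are H4-C5, which forms, and H4-C4, which breaks. As drawn, from left to right, this step is a [1,6] shift of hydrogen from a methyl group, cis to the dipole on the far carbon of the vinyl group, to the methylene end of a vinyl azomethine ylide, giving an N-methyl-1-aminodiene. Read off the drawing, H4 starts on C4, the methyl carbon attached to C10, and ends on C5, the methylene carbon attached to N8. C10 also carries the carbonyl group with its trifluoromethyl group, and that group stays in place on both sides of the arrow. The formal charges on N8 and C9 are gone in the product. Along the chain, as drawn, C4-C10 rises to a double bond, C3-C9 rises to a double bond, C10-C3 drops to a single bond and N8-C5 drops to a single bond.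

As somebody planning to make this compound, I want two answers. How high is the barrier to carrying H4 from C4 to C5? And how far does that number differ when the energy is worked out at another level?

The saddle point and the minima on both sides were optimised at B3LYP-D3(BJ)/def2-SVP, and every other level below is a single point on those structures. Here the level is B3LYP-D3(BJ)/def2-SVP in the gas phase, energies are told in electronic energy and a barrier is measured from the minimum at the reactant end of the path, save where something else is named.

At the geometry's own level, the step faces a 5.6 kcal/mol barrier above the minimum at the reactant end of the path, in electronic energy at B3LYP-D3(BJ)/def2-SVP in the gas phase. Now the single points, taken level by level. The first of them shows a 6.3 kcal/mol barrier above the minimum at the reactant end of the path, in electronic energy at B3LYP/6-31G(d)//B3LYP-D3(BJ)/def2-SVP in the gas phase. The second shows a 7.7 kcal/mol barrier above the minimum at the reactant end of the path, in electronic energy at B3LYP-D3(BJ)/def2-TZVP//B3LYP-D3(BJ)/def2-SVP in the gas phase. Then comes a 6.0 kcal/mol barrier above the minimum at the reactant end of the path, in electronic energy at M06-2X/6-31G(d)//B3LYP-D3(BJ)/def2-SVP in the gas phase. The fourth single point finds a 3.8 kcal/mol barrier above the minimum at the reactant end of the path, in electronic energy at PBE0-D3(BJ)/def2-SVP//B3LYP-D3(BJ)/def2-SVP in the gas phase. The series closes with a 6.4 kcal/mol barrier above the minimum at the reactant end of the path, in electronic energy at ωB97X-D/6-311+G(d,p)//B3LYP-D3(BJ)/def2-SVP in the gas phase.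

Now the energy of the product end of the path against the reactant end. The geometry's own level has a -12.3 kcal/mol reaction energy between the minima at the two ends of the path, in electronic energy at B3LYP-D3(BJ)/def2-SVP in the gas phase. The first single point shows a -13.0 kcal/mol reaction energy between the minima at the two ends of the path, in electronic energy at B3LYP/6-31G(d)//B3LYP-D3(BJ)/def2-SVP in the gas phase. The second shows a -10.8 kcal/mol reaction energy between the minima at the two ends of the path, in electronic energy at B3LYP-D3(BJ)/def2-TZVP//B3LYP-D3(BJ)/def2-SVP in the gas phase. Then comes a -16.3 kcal/mol reaction energy between the minima at the two ends of the path, in electronic energy at M06-2X/6-31G(d)//B3LYP-D3(BJ)/def2-SVP in the gas phase. The fourth single point finds a -12.4 kcal/mol reaction energy between the minima at the two ends of the path, in electronic energy at PBE0-D3(BJ)/def2-SVP//B3LYP-D3(BJ)/def2-SVP in the gas phase. The series closes with a -15.5 kcal/mol reaction energy between the minima at the two ends of the path, in electronic energy at ωB97X-D/6-311+G(d,p)//B3LYP-D3(BJ)/def2-SVP in the gas phase.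

That leaves the second question, taken barrier by barrier in the same order. For the first single point, with B3LYP-D3(BJ)/def2-SVP as the reference, B3LYP/6-31G(d)//B3LYP-D3(BJ)/def2-SVP moves the barrier, counted from the minimum at the reactant end of the path, by no more than 0.7 kcal/mol, in electronic energy in the gas phase: the two values count as about the same. For the second, with B3LYP-D3(BJ)/def2-SVP as the reference, B3LYP-D3(BJ)/def2-TZVP//B3LYP-D3(BJ)/def2-SVP gives a barrier, counted from the minimum at the reactant end of the path, that is 2.1 kcal/mol higher, in electronic energy in the gas phase. For the third, with B3LYP-D3(BJ)/def2-SVP as the reference, M06-2X/6-31G(d)//B3LYP-D3(BJ)/def2-SVP moves the barrier, counted from the minimum at the reactant end of the path, by no more than 0.4 kcal/mol, in electronic energy in the gas phase: the two values count as about the same. For the fourth, with B3LYP-D3(BJ)/def2-SVP as the reference, PBE0-D3(BJ)/def2-SVP//B3LYP-D3(BJ)/def2-SVP gives a barrier, counted from the minimum at the reactant end of the path, that is 1.8 kcal/mol lower, in electronic energy in the gas phase. For the fifth, with B3LYP-D3(BJ)/def2-SVP as the reference, ωB97X-D/6-311+G(d,p)//B3LYP-D3(BJ)/def2-SVP moves the barrier, counted from the minimum at the reactant end of the path, by no more than 0.8 kcal/mol, in electronic energy in the gas phase: the two values count as about the same.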